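All right, let us put the step on the board and read it: `CC/[N+:8]([O-:2])=[CH:5]/c1ccccc1.CS[C:4]#[CH:9]>>CC[N:8]1[O:2][CH:9]=[C:4](SC)[C@@H:5]1c1ccccc1`. On the left, C5 carries a phenyl group and a hydrogen and stands double-bonded to N8. N8 carries an ethyl group and O2, with a formal positive charge on N8 and a formal negative charge on O2. On the other partner, C4 carries a methylthio group, C9 carries a hydrogen, and C4-C9 is a triple bond. As drawn, from left to right, this step is a 1,3-dipolar cycloaddition of a nitrone to an alkyne.

Let us count what changes as drawn. Two bonds form, C5-C4 and O2-C9. C5-N8 drops to a single bond, and C4-C9 drops to a double bond. The product holds a ring of five atoms: N8, O2, C9, C4 and C5, with the phenyl group still on C5 and the methylthio group still on C4.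

Between these two ends lies a saddle point. How high is it? And when one of us writes "the barrier" on the board, what does that word stand for: which energy, counted from where, computed how? Does it stay one number when we change the way the energy is evaluated?

Let us fix a convention: unless something else is named, an energy here is an electronic energy at ωB97M-V/def2-TZVP on geometries from B3LYP-D3(BJ)/def2-SVP in the gas phase and a barrier is counted from the separated molecules. For this saddle point the calculation finds a barrier of 13.9 kcal/mol at ωB97M-V/def2-TZVP//B3LYP-D3(BJ)/def2-SVP in the gas phase, in electronic energy, above the separated molecules.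

Now we leave every structure alone and change the level. Keeping the structures of the saddle point and of the minima on both sides as B3LYP-D3(BJ)/def2-SVP gave them, the barrier in electronic energy above the separated molecules in the gas phase is 9.4 kcal/mol at B3LYP-D3(BJ)/def2-SVP, 14.2 kcal/mol at B3LYP-D3(BJ)/def2-TZVP, 13.6 kcal/mol at M06-2X/6-311+G(d,p), 17.0 kcal/mol at ωB97X-D/def2-TZVP and 13.9 kcal/mol at ωB97M-V/def2-TZVP. Three of these entries we now set against the level that supplied the geometries. Take the second entry of that row: going from B3LYP-D3(BJ)/def2-SVP to B3LYP-D3(BJ)/def2-TZVP//B3LYP-D3(BJ)/def2-SVP, in electronic energy in the gas phase, raises the barrier, counted from the separated molecules, by 4.8 kcal/mol. Then, for the third entry, going from B3LYP-D3(BJ)/def2-SVP to M06-2X/6-311+G(d,p)//B3LYP-D3(BJ)/def2-SVP, in electronic energy in the gas phase, raises the barrier, counted from the separated molecules, by 4.2 kcal/mol. And for the fourth, going from B3LYP-D3(BJ)/def2-SVP to ωB97X-D/def2-TZVP//B3LYP-D3(BJ)/def2-SVP, in electronic energy in the gas phase, raises the barrier, counted from the separated molecules, by 7.6 kcal/mol.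

One thing remains to vary, and we take it one case at a time. We begin here: at B3LYP-D3(BJ)/def2-SVP, in electronic energy, a conductor-like polarizable continuum model of acetonitrile in place of the gas phase raises the barrier, counted from the separated molecules, by 3.4 kcal/mol. Beside it, at B3LYP-D3(BJ)/def2-SVP, in electronic energy, the SMD (solvation model based on density) continuum model of acetonitrile in place of the gas phase raises the barrier, counted from the separated molecules, by 2.5 kcal/mol. Then we change the solvent: at B3LYP-D3(BJ)/def2-SVP, in electronic energy, a conductor-like polarizable continuum model of toluene in place of the gas phase raises the barrier, counted from the separated molecules, by 1.8 kcal/mol. And beside that, at B3LYP-D3(BJ)/def2-SVP, in electronic energy, the SMD (solvation model based on density) continuum model of toluene in place of the gas phase raises the barrier, counted from the separated molecules, by 1.6 kcal/mol.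

Where does the step lead, once the ring is closed? The calculation gives a reaction energy of -34.3 kcal/mol at B3LYP-D3(BJ)/def2-SVP in the gas phase, in electronic energy, between the minima at the two ends of the path. The step ends with a reaction energy of -38.7 kcal/mol at ωB97M-V/def2-TZVP//B3LYP-D3(BJ)/def2-SVP in the gas phase, in electronic energy, between the minima at the two ends of the path.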